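How high is the barrier when the phenol ring in this molecule swings past the pyrrole ring? The answer begins with the drawing: `CN(C)c1ccc(/C=N/NC(=O)[CH2:5][n:8]2c(-c3ccccc3)c(-c3ccccc3)[cH:7][c:10]2-[c:1]2[cH:6]ccc[c:9]2[OH:4])cc1`

The moving part is C10-C1, the bond joining the pyrrole ring to the phenol ring. Behind coordinates and energies stands a neural network potential named OrbMol v2. Phenyl rings sit on two of the remaining pyrrole carbons, and the side chain on N8 runs through an amide carbonyl and a hydrazone to a benzene ring with a dimethylamino group. The step is the passage of two linked aromatic rings through one plane. Next to the axis, C7 bears a hydrogen, N8 bears a methylene carbon, C6 bears a hydrogen and C9 bears a hydroxy group. Going through the plane brings N8 past C6 and C7 past C9.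

Here is what a forecaster made of the drawing with no calculation in hand. The forecaster took this passage as the one the path would cross, since it kept the hydroxy group away from the nitrogen substituent. The main clash was expected between the hydrogen on C6 and the methylene group, with a second contact between the hydroxy group and the hydrogen on C7. The outward splay of the substituents on the pyrrole ring and a side chain free to bend away were thought to soften both contacts, and conjugation in the flat form was credited with giving back only a little energy. The start was pictured as strongly twisted, with the phenyl-bearing pyrrole ring and the side chain pushing the phenol ring toward perpendicular. In the gas phase, the hydroxy group was thought able to reach the amide carbonyl or the face of a ring, and that hydrogen bond had to break on the way to the flat form, adding to the barrier. All this led the forecaster to commit to a middling barrier.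

Now for the calculation, taken point by point, with geometry before energy. The potential mimics ωB97M-V/def2-TZVPD. At the start the angle between the two ring planes is about 55°, at the transition state 3°, at the end about 70°. The guess for the twist at the start, 62°, lay about 7° too wide. The torsion N8-C10-C1-C9 is -177° in the transition structure. C10-C1 goes from 1.47 Å at the start to 1.48 Å in the transition structure and to 1.48 Å at the end. The angle C10-C1-C9 reads 121° at the transition state, against 122° at the start and 120° at the end.

Next, read the contacts edge by edge. On the edge where N8 faces C6, the closest contact at the saddle point is H5···H6 at 1.87 Å. On the edge where C7 faces C9, the closest contact at the transition state is H7···O4 at 2.11 Å.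

That leaves the energy. The zero is the starting minimum, with gas-phase electronic energy. The path crosses a saddle point 8.0 kcal/mol above the start. The path was followed from a single starting conformer. For the barrier the guess, 8.0 kcal/mol, equals what was computed. The end lies at 0.2 kcal/mol against the start, which counts as level. A second flat form, N8 beside C9, was left out.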